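Let us put the chain on the board: `FC(F)(F)O[C:3](/[CH:11]=[CH:7]\[CH:5]=[CH:8]/[CH:2]=[CH2:9])=[CH2:4]>>FC(F)(F)O/[C:3]1=[CH:11]/[CH:7]=[CH:5]\[CH:8]=[CH:2]/[CH2:9][CH2:4]1`. We begin at the two ends of the carbon chain. C4 is a methylene end, and its neighbour C3 carries an oxygen that bears the trifluoromethyl group. C9 is the other methylene end, and its neighbour C2 carries one hydrogen. Between C3 and C2 we walk through C11, C7, C5 and C8, each with one hydrogen. The chain has four double bonds as drawn, and the new bond C9-C4 joins its two ends, so the product has an eight-membered ring. C3-C4, C7-C11, C8-C5 and C9-C2 each drop to a single bond. C11-C3, C5-C7 and C2-C8 each rise to a double bond, and the oxygen stays on C3.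

Three questions go up beside the drawing. How high is the saddle point between chain and ring? How does that height move as we change the kind of energy we count? Where does the step end?

The step drawn here, read from left to right, is an 8 pi electrocyclic ring closure of an octatetraene. The barrier is counted from the lowest conformer of the tetraene; the reactant end of the computed path is a coiled form of the chain that lies above that conformer, so a height counted from that end is smaller and is not the barrier of the reaction.

One convention goes on the board now: what follows is electronic energy at ωB97M-V/def2-TZVP on geometries from B3LYP-D3(BJ)/def2-SVP in the gas phase, with each barrier counted from the reactant at its lowest located minimum, wherever nothing else is named. On that footing, the calculation gives the ring closure a barrier that comes to 13.9 kcal/mol in electronic energy above the reactant at its lowest located minimum at ωB97M-V/def2-TZVP//B3LYP-D3(BJ)/def2-SVP in the gas phase.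

The next line on our board carries a barrier that comes to 14.3 kcal/mol in electronic energy with zero-point energy above the reactant at its lowest located minimum at ωB97M-V/def2-TZVP//B3LYP-D3(BJ)/def2-SVP in the gas phase. Going from electronic energy to electronic energy with zero-point energy at B3LYP-D3(BJ)/def2-SVP in the gas phase moves the barrier, counted from the reactant at its lowest located minimum, by 0.4 kcal/mol: the two values count as about the same.

We write beneath it a barrier that comes to 13.3 kcal/mol in enthalpy above the reactant at its lowest located minimum at ωB97M-V/def2-TZVP//B3LYP-D3(BJ)/def2-SVP in the gas phase. Going from electronic energy to enthalpy at B3LYP-D3(BJ)/def2-SVP in the gas phase moves the barrier, counted from the reactant at its lowest located minimum, by 0.6 kcal/mol: the two values count as about the same.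

Harmonic vibrations then bring us to a barrier that comes to 16.5 kcal/mol in free energy (harmonic, 1 atm) above the reactant at its lowest located minimum at ωB97M-V/def2-TZVP//B3LYP-D3(BJ)/def2-SVP in the gas phase. Going from electronic energy to free energy (harmonic, 1 atm) at B3LYP-D3(BJ)/def2-SVP in the gas phase raises the barrier, counted from the reactant at its lowest located minimum, by 2.6 kcal/mol.

The treatment of low modes after Grimme places the entropy of each vibration between that of a harmonic oscillator and that of a free rotor, closer to the rotor the softer the vibration, and it keeps zero-point energy and enthalpy harmonic. With that treatment, the ring closure has a barrier that comes to 15.7 kcal/mol in free energy (low modes after Grimme, 1 atm) above the reactant at its lowest located minimum at ωB97M-V/def2-TZVP//B3LYP-D3(BJ)/def2-SVP in the gas phase. Going from electronic energy to free energy (low modes after Grimme, 1 atm) at B3LYP-D3(BJ)/def2-SVP in the gas phase raises the barrier, counted from the reactant at its lowest located minimum, by 1.8 kcal/mol.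

Now we change the standard state. The harmonic treatment there gives a barrier that comes to 16.5 kcal/mol in free energy (harmonic, 1 M) above the reactant at its lowest located minimum at ωB97M-V/def2-TZVP//B3LYP-D3(BJ)/def2-SVP in the gas phase. The treatment after Grimme gives a barrier that comes to 15.7 kcal/mol in free energy (low modes after Grimme, 1 M) above the reactant at its lowest located minimum at ωB97M-V/def2-TZVP//B3LYP-D3(BJ)/def2-SVP in the gas phase.

That leaves the end of the step, the eight-membered ring itself. The closure has a reaction energy of -26.0 kcal/mol in electronic energy between the minima at the two ends of the path at ωB97M-V/def2-TZVP//B3LYP-D3(BJ)/def2-SVP in the gas phase. The calculation also finds a reaction energy of -23.6 kcal/mol in electronic energy between the minima at the two ends of the path at B3LYP-D3(BJ)/def2-SVP in the gas phase.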